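What happens to the atoms in this reaction, and what margin should I keep on its barrier for a further reaction of the same class?

Start with the groups on and next to the reacting atoms in `COC(OC)[C:5](=[O:6])[CH:9]=[C:1]=[O:10].CO[C:8]#[CH:7]>>COC(OC)[c:5]1[o:6][c:8](OC)[cH:7][c:1](=[O:10])[cH:9]1`: a dimethoxymethyl group sits on C5, a methoxy group sits on C8, and single hydrogens sit on C9 and C7.

As drawn, from left to right, this step is a [4+2] cycloaddition of an alpha-oxoketene with an alkyne to a 4H-pyran-4-one.

Now take the two molecules in turn. The alpha-oxoketene `COC(OC)[C:5](=[O:6])[CH:9]=[C:1]=[O:10]` offers a chain of four atoms: O6 is double bonded to C5, C5 is single bonded to C9, and C9 is double bonded to C1. C1 also carries O10, the ketene oxygen, so C1 has double bonds on both sides. The alkyne `[CH:7]#[C:8]OC` is a terminal one, with a triple bond between C8 and C7. Its methoxy oxygen is attached to C8, and C7 is the carbon that keeps its hydrogen.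

Two bonds form between the molecules. O6-C8 is a new bond, joining the carbonyl oxygen on C5 to the alkyne carbon with the methoxy group. C1-C7 is a new bond, joining the ketene carbon to the alkyne carbon with the hydrogen. Inside the chain, O6-C5 drops to a single bond, C5-C9 rises to a double bond, and C9-C1 drops to a single bond. In the alkyne part, C8-C7 drops to a double bond. No bond breaks outright, and every atom of both molecules stays in the product.

The product `CO[c:8]1[cH:7][c:1](=[O:10])[cH:9][c:5](C(OC)OC)[o:6]1` holds a new six-membered ring. In it, O6 links C5 and C8, C8 bears the methoxy group, C7 and C9 each bear a hydrogen, C1 bears O10, and C5 bears the dimethoxymethyl group.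

B3LYP-D3(BJ)/def2-SVP, gas phase, for energies, geometries and harmonic frequencies alike; in this class two molecules meet at the saddle point, and both barriers count from the separated molecules.

The energy that vibrations keep at absolute zero, the zero-point energy, differs between starting point and saddle point: that difference is added.

A correction of +0.9 kcal/mol leads from 4.9 kcal/mol in electronic energy to 5.8 kcal/mol with zero-point energy.

Four in five of 239 counted reactions of the class show a correction from +0.7 kcal/mol to +1.3 kcal/mol, median +1.0 kcal/mol.

What to try on a further reaction of the class: add 1.0 kcal/mol, allow a margin of 0.3 kcal/mol; at least four cases in five stayed inside that.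

4.9 kcal/mol plus 1.0 kcal/mol makes 5.9 kcal/mol; computed: 5.8 kcal/mol; the gap, 0.1 kcal/mol, lies inside the margin.

How often such an estimate holds was counted on some computed cases of the class; for further cases it may hold less often.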